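Which bonds have to be made and broken, by their atom labels, in this step: `CC[N:3]=[N+:4]=[N-:8].c1cc(C[C:5]#[CH:2])co1>>CC[n:3]1[n:4][n:8][c:5](Cc2ccoc2)[cH:2]1`?

As drawn, from left to right, this step is a 1,3-dipolar cycloaddition of an azide to an alkyne.

Two new bonds have to be made, N3-C2 and N8-C5, and as drawn none breaks. Start on the left side. Ethyl azide, `CC[N:3]=[N+:4]=[N-:8]`, is a chain of three nitrogen atoms, N3, N4 and N8, with a formal plus charge on N4 and a formal minus charge on N8. N3-N4 and N4-N8 are drawn as double bonds there. The second molecule, `[CH:2]#[C:5]Cc1ccoc1`, is a terminal alkyne: C2-C5 is its triple bond, and a methylene group links C5 to a furan ring. On the right side stands one molecule, `CC[n:3]1[cH:2][c:5](Cc2ccoc2)[n:8][n:4]1`, a triazole with a five-membered ring and no formal charges. The ring runs N3, N4, N8, C5, C2, and N3-N4, N4-N8 and C2-C5 are ring bonds in it. Now match the ends of the two molecules. N3, the nitrogen that carries the ethyl group, bonds to C2, the alkyne carbon that carries the hydrogen. N8, the other end of the nitrogen chain, bonds to C5, the alkyne carbon that carries the methylene group.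

For both reaction energies the reactant side's energy is taken off the product side's: a difference between the separate, relaxed molecules of the two sides; in this class two molecules become one; geometries, harmonic frequencies and energies are all computed at B3LYP-D3(BJ)/def2-SVP in the gas phase; each species counts as an ideal gas at 1 atm, 298.15 K. The correction of this step is +17.6 kcal/mol: its reaction energy is -76.6 kcal/mol in electronic energy and -59.0 kcal/mol in free energy. The entropy term alone comes to +13.9 kcal/mol: the product is one molecule where two moved and turned freely, and that motion is now vibration; the rest of the correction, +3.7 kcal/mol, is zero-point energy and thermal enthalpy. Taking every class together, over 22,021 computed steps in which two molecules become one, none larger than 28 non-hydrogen atoms, the corrections have their median at +18.1 kcal/mol; +16.1 kcal/mol to +19.7 kcal/mol holds four in five; where no class is known, add 18.1 kcal/mol to the electronic reaction energy and keep a margin of 2.0 kcal/mol. The margin is too narrow for some kinds of joining, though, whose correction is only about 15 kcal/mol. The 427 steps counted for this class have their median correction at +18.3 kcal/mol, and four in five of the corrections lie between +16.9 kcal/mol and +19.8 kcal/mol; the step told here stands inside that range. On a further step of the class the estimate of the reaction energy in free energy is its electronic reaction energy plus 18.3 kcal/mol, give or take 1.5 kcal/mol, that range's farthest reach from its median; the margins told here describe the correction's spread, not the reaction energy's accuracy. The coarser rule, worked on this step, gives -58.5 kcal/mol where the calculation has -59.0 kcal/mol: 0.5 kcal/mol apart, inside the coarser rule's margin of 2.0 kcal/mol. With the class's median instead, -76.6 kcal/mol plus 18.3 kcal/mol makes -58.3 kcal/mol, 0.7 kcal/mol away from the computed -59.0 kcal/mol, inside the class's margin of 1.5 kcal/mol; the nearer estimate is the coarser one.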